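How high is the barrier in this step, `[C@H](c1ccccc1)(O)[C@@H]1[C:8](=[CH:4]C[C@@H]1Cc1cncn1C)[O:3][CH2:1][CH:9]=[CH2:7]>>[C@H]1([C@@H](c2ccccc2)O)[C@H](C[C@H:4]([CH2:7][CH:9]=[CH2:1])[C:8]1=[O:3])Cc1cncn1C`, and how long are the two changing bonds at its transition state?

Start with the first thought of someone who sees only these drawings: one would expect a single thermal, concerted shift within a cyclic array of O3, C8, C4, C7, C9 and C1.

Read left to right, the step is the Claisen rearrangement of an allyl enol ether.

Now look at what is drawn. The reactant holds a five-membered carbocycle. A double bond joins C8 to C4, and O3 sits on C8 and carries the chain C1, C9, C7. In the product C7 is bonded to C4, and O3 is the ketone oxygen on C8. So C7-C4 forms and C1-O3 breaks.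

Back to the forecaster, who had to estimate the lengths and the barrier from this alone. The forecaster reasoned that bond breaking would run ahead of bond making. It expected a clear stretch in C1-O3 at the transition state, and it expected C7-C4 to stay long.

For the barrier, the forecaster began from the parent system. It judged that the ring substituents should change the parent's barrier only modestly. It reasoned that alkyl substitution should lower the barrier a little. It expected the groups on the ring to raise it slightly. The forecaster argued that a weak contact from the free hydroxyl group to O3 should give a small stabilization of the transition state. The forecaster concluded that these effects would roughly cancel, with a small net lowering.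

Now let us turn to the calculation and take your questions one at a time.

Energies are gas-phase electronic energy, measured from the reactant-side minimum.

The energies and coordinates were produced by OrbMol v2, which is a neural network potential.

For this step the calculation shows a 30.0 kcal/mol barrier. The blind guess of 29.0 kcal/mol for the barrier came out 1.0 kcal/mol too low. A single starting conformer underlies the barrier.

Next comes a reaction energy of -18.0 kcal/mol, from the first minimum to the last.

Before the lengths, let us look at the bonding in the saddle point itself. Wiberg bond orders come from GFN2-xTB. The two bonds that form and break appear there as C7-C4 with a bond order of 0.36 at the saddle and C1-O3 with a bond order of 0.45. Within the allyl chain the saddle point has C9-C1 with a bond order of 1.39 and C7-C9 with a bond order of 1.51. Around the enol carbons it has C8-C4 with a bond order of 1.42 and O3-C8 with a bond order of 1.39.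

That brings us to your second question, and we can set the pictures side by side. Take the carbon-oxygen bond. The reactant has C1-O3 of length 1.43 Å at the path's reactant end, and the saddle point has C1-O3 measuring 1.87 Å at the saddle. The forecast of 1.95 Å for C1-O3 ended up 0.08 Å too long.

The other bond is the new carbon-carbon bond. The product shows C7-C4 measuring 1.54 Å at the end of the path, and the saddle point shows C7-C4 at 2.17 Å in the transition state. The forecast of 2.30 Å for C7-C4 came out 0.13 Å too long. The potential mimics ωB97M-V with def2-TZVPD. To match DFT on like steps, the energy of the saddle point was lowered by three tenths of a kcal/mol.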